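`CC(C)(C)OC(=O)[C:4]1=[CH:1][CH2:9][CH2:7]1>>CC(C)(C)OC(=O)[C:4]([CH:1]=[CH2:9])=[CH2:7]`

`O=C(C(F)(F)F)[C:4]1=[CH:1][CH2:9][CH2:7]1>>O=C(C(F)(F)F)[C:4]([CH:1]=[CH2:9])=[CH2:7]`

Taken from left to right as drawn, the one reaction is an electrocyclic ring opening of a cyclobutene and so is the other.

One thing separates the two structures: the group on C4, tert-butoxycarbonyl in the tert-butoxycarbonyl member, trifluoroacetyl in the trifluoroacetyl member. Both groups reach C4 through a carbonyl carbon; that carbon bears a tert-butoxy oxygen in the tert-butoxycarbonyl member and a trifluoromethyl group in the trifluoroacetyl member. On the left-hand side, each member is a cyclobutene. Its ring runs C4, C1, C9, C7 and back to C4, with the double bond between C4 and C1; C1 has one hydrogen, and C9 and C7 are methylene carbons. On the right-hand side the ring is gone and each member is an open diene: C4 carries one methylene end, C7, and is joined to C1, which carries the other methylene end, C9. C9-C7 breaks. C9-C1 rises to a double bond, C4-C7 rises to a double bond, and C1-C4 drops to a single bond. The changed group sits on C4 on both sides, so it stands directly on an atom whose bonds change: C4 is an end of C4-C7 and of C1-C4. Of the two atoms of the broken bond, C7 stands next to C4 and C9 stands two bonds from it.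

The four numbers rest on the structures optimised at B3LYP-D3(BJ)/def2-SVP, on which the harmonic frequencies are computed at the same level; the reaction energies compared come from the single level B3LYP-D3(BJ)/def2-SVP, for the gas phase; right-hand side less left-hand side, taken between the reactant and the product, each at its lowest located minimum: that is either member's reaction energy; two reaction energies within 1.0 kcal/mol of each other are too close to call; otherwise the more negative one is named as the lower; free energy is meant at 298.15 K, with each molecule as an ideal gas at 1 atm. The tert-butoxycarbonyl member's reaction energy in electronic energy amounts to -8.3 kcal/mol, the trifluoroacetyl member's to -4.3 kcal/mol; the two differ by 4.0 kcal/mol, with the tert-butoxycarbonyl member the lower. The tert-butoxycarbonyl member has a reaction energy of -9.9 kcal/mol in free energy, the trifluoroacetyl member one of -4.9 kcal/mol, so that the tert-butoxycarbonyl member lies 5.0 kcal/mol lower. The difference, the trifluoroacetyl member's reaction energy less the tert-butoxycarbonyl member's, is what a formal exchange would cost or give: the trifluoroacetyl member's reaction forwards together with the tert-butoxycarbonyl member's backwards. Between electronic energy and free energy the shifts in reaction energy are -1.6 kcal/mol for the tert-butoxycarbonyl member, -0.6 kcal/mol for the trifluoroacetyl member; the difference between the two changes by 1.0 kcal/mol, from +4.0 kcal/mol to +5.0 kcal/mol. For this class the count runs over 177 pairs, which draw on 120 reactions: 0.4 kcal/mol is the median size of a difference's change, 1.2 kcal/mol that of a reaction energy's shift; in eight pairs out of ten the change is 0.7 kcal/mol or less; of 114 pairs with a lower member in electronic energy, that member is still the lower in free energy in 108, the other one in none, and the call is too close in 6; this pair was itself counted. Given a further pair from this class, the difference in electronic energy serves as the estimate in free energy, to within 0.7 kcal/mol eight times out of ten; in 108 of the 114 ranked pairs the lower member stays the same; one reaction energy alone shifts by 1.2 kcal/mol in the median, at least double the 0.4 kcal/mol of a difference; what is measured is the change of the kind of energy, not the error of the harmonic treatment. This pair: a change of 1.0 kcal/mol in the difference, outside the 0.7 kcal/mol that covers eight pairs in ten; and the tert-butoxycarbonyl member keeps the lower reaction energy from electronic energy to free energy.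

How often such an estimate holds was counted on some computed cases of the class; for further cases it may hold less often.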